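In `O=[N+]([O-])c1ccc(/[CH:5]=[CH:2]/[CH2:4][B:7]2OCCO2)cc1>>O=[N+]([O-])c1ccc([C@@H:5]([CH:2]=[CH2:4])[B:7]2OCCO2)cc1`, B7-C5 has to form and B7-C4 has to break. B7 is the boron atom, C4 is the methylene carbon that holds it in the reactant, and C5 is the carbon joined to the aryl ring. Those two carbons are not neighbours: C2 stands between them, so the boron ends up at the other end of a three-carbon chain.

What becomes of the double bond? In the reactant it joins C5 and C2 and is drawn trans, with the aryl ring on C5 and the boron-bearing methylene on C2. C5 holds a hydrogen, the ring and C2; with B7 as a new neighbour it has four substituents, so C2-C5 drops to a single bond. C4 gives up B7, and C4-C2 rises to a double bond. The product therefore carries a vinyl group on C5.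

Which atoms stay as they are? Each of the three carbons keeps its hydrogens: one on C5, one on C2 and two on C4, which becomes the terminal methylene of the vinyl group. No hydrogen changes place, and reactant and product are isomers. The nitro group stands para to the chain on both sides of the arrow, and no bond in the aryl ring or the nitro group changes. The ring around boron has five atoms, B7, two oxygens and two carbons, and it stays intact. B7 has three bonds on either side of the arrow, two to oxygen and one to carbon.

What is new in the product? C5 now carries four different groups: a hydrogen, the aryl ring, the boron ring and the vinyl group. It is a stereocentre, and the drawn product is one of two mirror images. The reactant has no stereocentre. There the double bond is attached directly to the aryl ring; in the product C5 stands between the ring and the double bond.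

How high is the pass between these two structures? Energies are electronic, at B3LYP-D3(BJ)/def2-SVP; the barrier is counted from the minimum at the reactant end of the path; each number in a solvent rests on single points at the gas-phase geometries and is set against the gas phase; 0.5 kcal/mol or less counts as about the same. The calculation finds a barrier of 41.6 kcal/mol in the gas phase for the transfer of B7 from C4 to C5.

In the conductor-like model acetonitrile lowers the barrier by 0.3 kcal/mol and toluene lowers it by 0.2 kcal/mol: both count as about the same as in the gas phase. In SMD acetonitrile raises the barrier by 0.1 kcal/mol and toluene raises it by 0.4 kcal/mol: both count as about the same as in the gas phase. Between the conductor-like model and SMD the barrier differs most for toluene: by 0.6 kcal/mol, SMD's being the higher.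

Charges are IAO charges. The labelled atoms are the boron B7 of the ring and the three chain carbons, namely C5 on the aryl ring, the middle carbon C2 and the methylene carbon C4; at them B7-C5 forms, B7-C4 breaks, C4-C2 rises to a double bond and C2-C5 drops to a single bond. The labelled atoms bear about as much charge, whatever its sign, at the transition state as at the reactant end of the path. Of every 100 steps computed alike whose labelled atoms bear about as much charge, signs aside, at the transition state, acetonitrile in the conductor-like model lowers the barrier in 46, leaves it about the same in 36 and raises it in 18: this step is one of the 36 with about the same barrier; in SMD acetonitrile leaves this step's barrier about the same.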